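The forecaster could see the two structures and the bonds that change; it could see no number from the calculation. Let us put the reaction on the board: `C/[N:1]=[CH:5]/C.C[CH2:8][O:7]N>>C[N:1]([CH:5](C)[O:7]N)[CH2:8]C`. Partner A is `C[CH2:8][O:7]N`, which bears O7 and C8, and partner B is `C/[CH:5]=[N:1]/C`, which bears N1 and C5. In the drawing, N1 and C5 share a double bond, and O7 and C8 share a single bond. O7 carries the amino group, and C8 is the methylene carbon of the ethyl group. Two bonds form, C8-N1 and O7-C5; C8-O7 breaks, and C5-N1 drops to a single bond. At the transition state the reacting atoms form a ring of four atoms.

The forecaster pictured N1 attacking C8 from the back and pushing out O7, and it pictured O7 swinging onto C5 as it lost C8. The forecaster reasoned that a displacement at C8 would want N1, C8 and O7 in a line, and that the small ring would bend that line. The forecaster argued that O7 would be a poor leaving group from a saturated carbon. The forecaster reasoned that its barrier should rest on these two costs. The forecaster concluded that the small ring would keep the transition state central. The forecaster pictured C8-O7 stretched past its normal length. It expected O7-C5 to be slightly shorter, since attack of oxygen on C5 should be the easier part of the motion.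

Now let us turn to the calculation and ask how high the climb is. Barriers are counted from the separated molecules; unless something else is named they are given in electronic energy, in the gas phase, at ωB97M-V/def2-TZVP//B3LYP-D3(BJ)/def2-SVP. On the geometries optimised at B3LYP-D3(BJ)/def2-SVP, the saddle point's and those of the minima on both sides, the barrier in electronic energy above the separated molecules in the gas phase comes to 65.4 kcal/mol at B3LYP-D3(BJ)/def2-SVP, 75.6 kcal/mol at M06-2X/def2-TZVP and 72.9 kcal/mol at ωB97M-V/def2-TZVP. The blind forecast of 47.0 kcal/mol for the barrier in electronic energy above the separated molecules at ωB97M-V/def2-TZVP//B3LYP-D3(BJ)/def2-SVP in the gas phase came out 25.9 kcal/mol too low.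

How is the energy shared between the partners? The 63.3 kcal/mol of electronic energy to distort partner A, the 13.1 kcal/mol of electronic energy to distort partner B and the electronic interaction energy of -11.0 kcal/mol between them add up to the barrier of 65.4 kcal/mol in electronic energy above the separated molecules at B3LYP-D3(BJ)/def2-SVP in the gas phase. And the frontier orbitals? The gap from the HOMO of partner B to the LUMO of partner A at B3LYP-D3(BJ)/def2-SVP, 8.2 eV, is larger than the gap from the HOMO of partner A to the LUMO of partner B at B3LYP-D3(BJ)/def2-SVP, 6.9 eV.

Next we look at the saddle point itself, which has a single imaginary frequency of 558i cm-1. The path has a single stage. Let us take the breaking bond. C8-O7 begins with C8-O7 measuring 1.42 Å at the reactant end of the path, and the saddle point has C8-O7 measuring 2.03 Å at the transition state. The forecast of 2.05 Å for C8-O7 came out 0.02 Å too long, which counts as a hit. We turn to the bond between O7 and C5, which ends with O7-C5 measuring 1.44 Å at the product end of the path and at the saddle point shows O7-C5 measuring 1.71 Å at the transition state. The forecast of 1.95 Å for O7-C5 came out 0.24 Å too long. Across the ring, the optimised structure has C8-N1 measuring 2.27 Å, and the product has C8-N1 measuring 1.47 Å at the product end of the path.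

Lengths are one measure, and electrons are another. The bond orders are of Wiberg's kind, in the IAO basis and the charges are IAO charges, at B3LYP-D3(BJ)/def2-SVP. At the saddle point we read a bond order of 0.39 for C8-N1 at the transition state, a bond order of 0.54 for O7-C5 and a bond order of 0.39 for C8-O7. The old double bond stands at a bond order of 1.36 for C5-N1. Charge moves between the molecules as well: partner A has given up 0.07 e of charge at the transition state, and partner B has taken up 0.07 e of charge at the transition state. On the nitrogen, we set N1 with a charge of -0.27 e at the reactant end of the path beside N1 with a charge of -0.39 e at the transition state.

How far has each bond come? C8-N1 stands at 39% of its change in bond order; O7-C5 stands at 60% of its change in bond order; C8-O7 stands at 59% of its change in bond order. C8-O7 is further along than C8-N1 at the transition state. The three forming and breaking bonds have made 53% of their change in bond order on average at the transition state, and the calculation reports a synchronicity of 0.87 at the transition state. The blind forecast that the transition state would be central holds: this is a central transition state.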